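`CS[C:3](=[S:2])[O:7][CH2:8][CH2:5]CCl`

Two bonds have to break, H5-C5 and C8-O7, and one new bond, H5-S2, has to form. That is the whole job when `CS[C:3](=[S:2])[O:7][CH2:8][CH2:5]CCl` falls apart into `CS[C:3]([SH:2])=[O:7]` and `ClC[CH:5]=[CH2:8]`.

Reading the drawn structures: S2 is the doubly bonded sulfur on C3, and O7 links C3 to the methylene carbon C8. C5 is the neighbour of C8; it carries H5 and the chloromethyl group. In the products the former H5 sits on S2. C5-C8 rises to a double bond and O7-C3 rises to a double bond, while C3-S2 drops to a single bond. The reacting atoms S2, C3, O7, C8, C5 and H5 form a ring of six atoms at the transition state.

What a synthetic chemist wants to know from such a fragmentation is plain enough. How high is the climb? Where on the path does the top lie? And how far has each of the three bonds come when the molecule is up there?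

Two conventions are needed to follow the path. For the energies, barriers are counted from the minimum at the reactant end of the path; unless something else is named they are given in electronic energy, in the gas phase, at B3LYP-D3(BJ)/def2-SVP. For the bonds, by bond order is meant the Wiberg bond order in the IAO basis, by charge the IAO charge.

Start near the reactant end and look at the distance between H5 and S2, and at the length of the link from C8 to O7. The computed path shows that at 24% of the stretch of the path in which the bonds change the electronic energy at B3LYP-D3(BJ)/def2-SVP in the gas phase is 30.8 kcal/mol above the minimum at the reactant end of the path, with H5-S2 at 2.06 Å (bond order 0.10), H5-C5 at 1.11 Å (0.81), C8-O7 at 1.74 Å (0.71).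

The next thing to look for is the top of the hill. In the calculation, the transition state lies at 58% of the stretch of the path in which the bonds change. The three changing bonds are worth reading there one by one: at 58% of the stretch of the path in which the bonds change the electronic energy at B3LYP-D3(BJ)/def2-SVP in the gas phase is 40.8 kcal/mol above the minimum at the reactant end of the path, with H5-S2 at 1.76 Å (bond order 0.36), H5-C5 at 1.27 Å (0.53), C8-O7 at 2.05 Å (0.33). The climb itself comes out as a 40.8 kcal/mol barrier in electronic energy above the minimum at the reactant end of the path at B3LYP-D3(BJ)/def2-SVP in the gas phase. Single-point energies on the same geometries give a 45.5 kcal/mol barrier in electronic energy above the minimum at the reactant end of the path at ωB97M-V/def2-TZVP//B3LYP-D3(BJ)/def2-SVP in the gas phase.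

How do the three bonds compare at that top? For the hydrogen's two bonds, H5-C5 and H5-S2 are about equally far along at the transition state. Set against the carbon-oxygen link, at the transition state, H5-C5 is less advanced than C8-O7, and at the transition state, H5-S2 is less advanced than C8-O7. As to where the top stands overall, judged by how far the bond changes have come, the transition state is central.

Does the molecule pause anywhere on the way, or is it a single sweep? According to the calculation, along the path the bonds change in one stage.

What remains is the product end. The things to check there are whether H5 has settled on S2, and how much contact is left between the two fragments across C8 and O7. Close to the end of the stretch, at 95% of the stretch of the path in which the bonds change the electronic energy at B3LYP-D3(BJ)/def2-SVP in the gas phase is 26.4 kcal/mol above the minimum at the reactant end of the path, with H5-S2 at 1.36 Å (bond order 0.89), H5-C5 at 1.91 Å (0.06), C8-O7 at 2.30 Å (0.06).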